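`CC(C)(C)[S@:6](=[O:1])[S:8][CH2:2]c1ccco1`

S6 carries a tert-butyl group and the oxygen O1, S8 links S6 to C2, and C2 bears H2 and a furan ring. The step as drawn is `CC(C)(C)[S@:6](=[O:1])[S:8][CH2:2]c1ccco1>>CC(C)(C)[S:6][OH:1].c1coc([CH:2]=[S:8])c1`. The step drawn here, read from left to right, is a syn elimination of a thiosulfinate over five centres, giving a thiocarbonyl compound and a sulfenic acid. The H2-O1 bond forms, and H2-C2 and S8-S6 break; C2-S8 rises to a double bond and S6-O1 drops to a single bond. O1, S6, S8, C2 and H2 make up the ring of five atoms at the transition state.

The forecaster reasoned that the breaking sulfur-sulfur bond was weaker and longer than the carbon-sulfur bond of a sulfoxide elimination. It reasoned that less stretching energy would be paid at the transition state. Conjugation of the forming carbon-sulfur double bond with the furan ring should stabilise the transition state as well. The barrier should then lie below that of a simple sulfoxide pyrolysis. For the overall energy, the forecaster reasoned that a carbon-hydrogen bond and a sulfur-sulfur bond were traded for an oxygen-hydrogen bond and a weak pi bond between carbon and sulfur. The fragmentation should be uphill in electronic energy, and conjugation with the furan ring should soften that.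

Unless something else is named, barriers are counted from the reactant at its lowest located minimum and given in electronic energy, in the gas phase, at ωB97M-V/def2-TZVP//B3LYP-D3(BJ)/def2-SVP. The calculation arrives at a barrier that comes to 25.5 kcal/mol above the reactant at its lowest located minimum, in electronic energy at ωB97M-V/def2-TZVP//B3LYP-D3(BJ)/def2-SVP in the gas phase. The blind forecast of 27.0 kcal/mol for the barrier in electronic energy above the reactant at its lowest located minimum at ωB97M-V/def2-TZVP//B3LYP-D3(BJ)/def2-SVP in the gas phase came out 1.5 kcal/mol too high, which counts as a hit. The path has a starting point of its own, which gives a barrier that comes to 25.5 kcal/mol above the minimum at the reactant end of the path, in electronic energy at ωB97M-V/def2-TZVP//B3LYP-D3(BJ)/def2-SVP in the gas phase.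

The level of theory is the next thing to vary. One set of structures, the saddle point and the minima on both sides as optimised at B3LYP-D3(BJ)/def2-SVP, gives a barrier in electronic energy above the reactant at its lowest located minimum in the gas phase of 14.8 kcal/mol at B3LYP-D3(BJ)/def2-SVP, 19.4 kcal/mol at M06-2X/6-311+G(d,p), 14.8 kcal/mol at PBE0-D3(BJ)/def2-SVP, 24.9 kcal/mol at ωB97X-D/def2-TZVP and 25.5 kcal/mol at ωB97M-V/def2-TZVP. Each shift starts from the geometry's own level. In the first comparison, from B3LYP-D3(BJ)/def2-SVP to PBE0-D3(BJ)/def2-SVP//B3LYP-D3(BJ)/def2-SVP the barrier, counted from the reactant at its lowest located minimum, moves by 0.0 kcal/mol: the two values count as about the same; both barriers are in electronic energy in the gas phase. In the second, with B3LYP-D3(BJ)/def2-SVP as the reference, M06-2X/6-311+G(d,p)//B3LYP-D3(BJ)/def2-SVP gives a barrier, counted from the reactant at its lowest located minimum, that is 4.6 kcal/mol higher, in electronic energy in the gas phase. In the third, with B3LYP-D3(BJ)/def2-SVP as the reference, ωB97X-D/def2-TZVP//B3LYP-D3(BJ)/def2-SVP gives a barrier, counted from the reactant at its lowest located minimum, that is 10.1 kcal/mol higher, in electronic energy in the gas phase.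

Two solvents, each in two continuum models, come last. The barrier, counted from the reactant at its lowest located minimum, moves by 0.8 kcal/mol on the way from the gas phase into a conductor-like polarizable continuum model of acetonitrile, at B3LYP-D3(BJ)/def2-SVP, in electronic energy: the two values count as about the same; the barrier, counted from the reactant at its lowest located minimum, moves by 0.3 kcal/mol on the way from the gas phase into the SMD (solvation model based on density) continuum model of acetonitrile, at B3LYP-D3(BJ)/def2-SVP, in electronic energy: the two values count as about the same. For the other solvent, the barrier, counted from the reactant at its lowest located minimum, moves by 0.5 kcal/mol on the way from the gas phase into a conductor-like polarizable continuum model of toluene, at B3LYP-D3(BJ)/def2-SVP, in electronic energy: the two values count as about the same; the barrier, counted from the reactant at its lowest located minimum, moves by 0.1 kcal/mol on the way from the gas phase into the SMD (solvation model based on density) continuum model of toluene, at B3LYP-D3(BJ)/def2-SVP, in electronic energy: the two values count as about the same.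

Where the step leads is the final question. The step ends with a 3.2 kcal/mol reaction energy between the minima at the two ends of the path, in electronic energy at B3LYP-D3(BJ)/def2-SVP in the gas phase. The path shows a 13.9 kcal/mol reaction energy between the minima at the two ends of the path, in electronic energy at ωB97M-V/def2-TZVP//B3LYP-D3(BJ)/def2-SVP in the gas phase. The fragmentation costs a 17.3 kcal/mol reaction energy between the separate, relaxed molecules of the two sides, in electronic energy at ωB97M-V/def2-TZVP//B3LYP-D3(BJ)/def2-SVP in the gas phase. The blind forecast of 12.0 kcal/mol for the reaction energy in electronic energy between the separate, relaxed molecules of the two sides at ωB97M-V/def2-TZVP//B3LYP-D3(BJ)/def2-SVP in the gas phase came out 5.3 kcal/mol too low.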